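`COC(=O)[c:7]1[n:4][n:2][n:3](-c2cc(F)cc(F)c2)[n:1]1`

A methyl ester group stands on C7 and a difluorophenyl ring stands on N3 in the reaction as drawn: `COC(=O)[c:7]1[n:4][n:2][n:3](-c2cc(F)cc(F)c2)[n:1]1>>COC(=O)[C:7]#[N+:1][N-:3]c1cc(F)cc(F)c1.[N:4]#[N:2]`. The step drawn here, read from left to right, is a loss of dinitrogen from a 2,5-disubstituted tetrazole to a nitrile imine.

What is the reactant? It is a single molecule built on a five-membered ring of one carbon and four nitrogen atoms. The ring runs from C7 to N4, on to N2, N3 and N1, and closes back on C7.

What stands on each ring atom? C7 is the one ring carbon, and its ester group is attached through the carbonyl carbon, which also bears the carbonyl oxygen and the methoxy oxygen. N3 is the one ring nitrogen with a substituent: the aryl ring, whose two fluorine atoms both stand meta to the carbon bound to N3. N1, N2 and N4 carry no substituent. N1 lies between C7 and N3, and N2 lies between N3 and N4.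

Which bonds break? Two ring bonds break: C7-N4 and N3-N2. They lie on either side of the pair N4 and N2, so that pair is cut out of the ring as one unit, and the ring is gone.

What is new in the products? N2-N4 is the triple bond of dinitrogen, a molecule of its own. The other product is an open chain in which C7-N1 is a triple bond as drawn. N1 bears a formal positive charge and N3 a formal negative charge, with the ester group still on C7 and the aryl ring still on N3.

Counted from the reactant at its lowest located minimum; in this class one molecule passes through the saddle point; all at B3LYP-D3(BJ)/def2-SVP, geometries and harmonic frequencies too, as an ideal gas at 298.15 K and 1 atm. Added here are the changes in zero-point energy and thermal enthalpy and the entropy term, which is minus the temperature times the change in entropy. The barrier goes from 34.3 kcal/mol in electronic energy to 29.0 kcal/mol in free energy: by -5.3 kcal/mol. One molecule keeps its translation and nearly all its rotation: the entropy term alone comes to -2.4 kcal/mol. In the 197 reactions counted for this class the median correction is -4.7 kcal/mol, four in five from -5.0 kcal/mol to -4.1 kcal/mol; here it lies under that range. For a further reaction of the class: its electronic barrier less 4.7 kcal/mol, margin 0.6 kcal/mol: enough in at least four of five counted reactions. 34.3 kcal/mol less 4.7 kcal/mol leaves 29.6 kcal/mol; computed: 29.0 kcal/mol; the gap, 0.6 kcal/mol, lies inside the margin; the margin is the longer of that range's two sides from the median, so a reaction beyond the end nearer the median can still lie inside it.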